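In `[n:7]1c2c(c(N)[n+]([O-])c1)ncn2[C@@H]1O[C@@H]([C@@H](O)[C@H]1O)CO.C[CH2:3][Br:9]>>n1c2c([n+:7]([CH2:3]C)c[n+]([O-])c2N)n([C@@H]2O[C@H](CO)[C@H]([C@H]2O)O)c1.[Br-:9]`, the ring nitrogen N7 stands between two ring carbons: one is a ring-fusion carbon bonded to the nitrogen that carries the sugar, and the other links N7 to the ring nitrogen bearing the oxide oxygen. The amino group sits on the ring carbon next to that oxygen-bearing nitrogen. In the bromoethane, C3 is a methylene carbon bearing a methyl group and Br9. N7-C3 forms and C3-Br9 breaks, and bromine leaves as bromide. In the product, N7 carries a formal positive charge.

The change drawn is an SN2 attack on an alkyl halide by the ring nitrogen of a pyridine-type heteroarene.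

The forecaster pictured backside attack by the lone pair of N7 on C3. The forecaster reasoned that two neutral partners give a cation and an anion here, with only the molecule itself to stabilize that separation of charge. The forecaster expected the oxide oxygen to push electron density into the ring, and it expected the formally positive ring nitrogen to withdraw density. N7 should then be about as nucleophilic as a pyridine-type nitrogen. The forecaster expected the methyl group on C3 to add a penalty relative to a methyl carbon. The forecaster judged the barrier by comparison with a pyridine-type nucleophile and a primary bromide. The forecaster expected bromide departure to be advanced at the transition state, with C3-Br9 clearly stretched. The forecaster expected N7-C3 to be developed and to remain clearly longer than its final length.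

The neural network potential OrbMol v2 provided both energies and geometries. For all that comes next, barriers count from the complex of both partners, in gas-phase electronic energy, except where stated.

The bromoethane has a C3-Br9 distance of 1.96 Å at the reactant end of the path, and the product has an N7-C3 separation of 1.49 Å at the product end. Between these two pictures, the calculation has lengths of 1.94 Å for N7-C3 and 2.61 Å for C3-Br9 in the transition state. The geometry is completed by N7-C3-Br9 at 163° at the saddle point. For the forming bond, the blind guess of 2.03 Å for N7-C3 in the transition state came out 0.09 Å too long. The forecast of 2.48 Å for C3-Br9 came out 0.13 Å too short.

Charges and Wiberg bond orders are those of GFN2-xTB. The two reacting bonds carry a bond order of 0.38 for N7-C3 at the saddle and a bond order of 0.47 for C3-Br9. Which partner supplies the electrons? The substrate has given up charge at the transition state, and the bromoethane has taken up charge at the transition state.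

How high does the step stand? The computed energies yield a barrier that comes to 40.0 kcal/mol. The blind guess of 28.0 kcal/mol for the barrier lay 12.0 kcal/mol too low. The path started from one starting conformer. The potential approximates ωB97M-V/def2-TZVPD.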